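Two bonds have to form and two have to break in `Cc1cc(C2CC2)c[n:7]c1.C[C:2](=[O:6])[O:9][OH:5]>>Cc1cc(C2CC2)c[n+:7]([O-:5])c1.C[C:2]([OH:6])=[O:9]`: N7-O5 and H5-O6 form, O5-H5 and O5-O9 break. As drawn, from left to right, this step is an oxidation of a pyridine at nitrogen to its N-oxide by a peracid. N7 is the ring nitrogen of `Cc1c[n:7]cc(C2CC2)c1`, a six-membered ring that carries a methyl group and a cyclopropyl group on its carbons. In `C[C:2](=[O:6])[O:9][OH:5]`, C2 bears O6 as its carbonyl oxygen and O9 as the link to O5, and O5 holds H5. In the products, O5 sits on N7, with a formal negative charge on O5 and a formal positive charge on N7. The former H5 now sits on O6, and O9 is the carbonyl oxygen of the acid: O9-C2 gains double-bond character and C2-O6 drops to a single bond.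

The step has one saddle point, and its barrier can be quoted as several numbers. Which number belongs to which kind of energy? How far does the number move from one level of theory to another? Here the level is ωB97M-V/def2-TZVP//B3LYP-D3(BJ)/def2-SVP in the gas phase, energies are told in electronic energy and a barrier is measured from the separated molecules, save where something else is named. The starting figure for the saddle point is a 21.4 kcal/mol barrier in electronic energy above the separated molecules at ωB97M-V/def2-TZVP//B3LYP-D3(BJ)/def2-SVP in the gas phase.

Zero-point energy is the first correction, and it brings a 21.3 kcal/mol barrier in electronic energy with zero-point energy above the separated molecules at ωB97M-V/def2-TZVP//B3LYP-D3(BJ)/def2-SVP in the gas phase. Enthalpy comes next, with a 21.5 kcal/mol barrier in enthalpy above the separated molecules at ωB97M-V/def2-TZVP//B3LYP-D3(BJ)/def2-SVP in the gas phase. The enthalpy of activation is the difference in enthalpy between the transition state and the reactants at the chosen temperature. Free energy follows, and the calculation places the saddle point at a 31.4 kcal/mol barrier in free energy (harmonic, 1 atm) above the separated molecules at ωB97M-V/def2-TZVP//B3LYP-D3(BJ)/def2-SVP in the gas phase. The geometry's own level allows the same comparison, and there at B3LYP-D3(BJ)/def2-SVP in the gas phase, free energy (harmonic, 1 atm) in place of electronic energy raises the barrier, counted from the separated molecules, by 10.0 kcal/mol. The low modes are a separate choice within free energy, and that choice yields a 33.6 kcal/mol barrier in free energy (low modes after Grimme, 1 atm) above the separated molecules at ωB97M-V/def2-TZVP//B3LYP-D3(BJ)/def2-SVP in the gas phase. The standard state is another choice. Changing it leaves a 29.5 kcal/mol barrier in free energy (harmonic, 1 M) above the separated molecules at ωB97M-V/def2-TZVP//B3LYP-D3(BJ)/def2-SVP in the gas phase. With the low modes handled as just described, the same change leaves a 31.7 kcal/mol barrier in free energy (low modes after Grimme, 1 M) above the separated molecules at ωB97M-V/def2-TZVP//B3LYP-D3(BJ)/def2-SVP in the gas phase.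

The level of theory is the remaining question. Keeping the structures of the saddle point and of the minima on both sides as B3LYP-D3(BJ)/def2-SVP gave them, the barrier in electronic energy above the separated molecules in the gas phase is 10.8 kcal/mol at B3LYP-D3(BJ)/def2-SVP, 23.0 kcal/mol at M06-2X/6-311+G(d,p), 25.2 kcal/mol at M06-2X/def2-TZVP, 16.1 kcal/mol at PBE0-D3(BJ)/def2-TZVP and 21.4 kcal/mol at ωB97M-V/def2-TZVP. How large is each gap to the geometry's own level? Taking the alternatives in the order just given, set against B3LYP-D3(BJ)/def2-SVP, M06-2X/6-311+G(d,p)//B3LYP-D3(BJ)/def2-SVP raises the barrier, counted from the separated molecules, by 12.2 kcal/mol; both barriers are in electronic energy in the gas phase. Next, set against B3LYP-D3(BJ)/def2-SVP, M06-2X/def2-TZVP//B3LYP-D3(BJ)/def2-SVP raises the barrier, counted from the separated molecules, by 14.4 kcal/mol; both barriers are in electronic energy in the gas phase. Then, set against B3LYP-D3(BJ)/def2-SVP, PBE0-D3(BJ)/def2-TZVP//B3LYP-D3(BJ)/def2-SVP raises the barrier, counted from the separated molecules, by 5.3 kcal/mol; both barriers are in electronic energy in the gas phase.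

The step ends with a -31.7 kcal/mol reaction energy in electronic energy between the minima at the two ends of the path at B3LYP-D3(BJ)/def2-SVP in the gas phase. The calculation also reports a -28.8 kcal/mol reaction energy in electronic energy between the minima at the two ends of the path at ωB97M-V/def2-TZVP//B3LYP-D3(BJ)/def2-SVP in the gas phase.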